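The 3-cyanophenyl member: `N#Cc1cccc([C:6]2=[CH:7][CH2:9][CH2:8]2)c1>>N#Cc1cccc([C:6]([CH:7]=[CH2:9])=[CH2:8])c1`. The cyanomethyl member: `N#CC[C:6]1=[CH:7][CH2:9][CH2:8]1>>N#CC[C:6]([CH:7]=[CH2:9])=[CH2:8]`.

Each of the two reactions drawn here, read from left to right, is an electrocyclic ring opening of a cyclobutene.

The single change between the two structures is the group on C6: the 3-cyanophenyl member carries a 3-cyanophenyl group there, the cyanomethyl member a cyanomethyl group. Each reactant is a four-membered ring of carbon atoms. Around that ring the atoms run C6, C7, C9, C8, with a double bond between C6 and C7 and with C8 and C9 as methylene carbons. In the 3-cyanophenyl member, C6 is bonded directly to a carbon of a benzene ring, and the cyano group stands meta to that link. In the cyanomethyl member, C6 is bonded to a methylene carbon that carries the cyano group. In both reactions C9-C8 breaks, and no bond forms between atoms that were unbonded in the reactant. In the same step C7-C6 drops to a single bond, C9-C7 rises to a double bond and C6-C8 rises to a double bond. The varied group thus stands on C6, an atom that keeps its three neighbours and lies next to C8, one end of the broken bond. The products are open-chain dienes with the carbon chain C8, C6, C7, C9, methylene ends at C8 and C9, and the varied group on the inner carbon C6.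

Each structure is optimised at B3LYP-D3(BJ)/def2-SVP, and the harmonic frequencies are computed on it at the same level; every barrier below is computed at B3LYP-D3(BJ)/def2-SVP in the gas phase; either member's barrier starts from the reactant at its lowest located minimum; at 1.0 kcal/mol or less a gap counts as too close to call; for the free energies every molecule counts as an ideal gas at 1 atm and 298.15 K. The 3-cyanophenyl member's barrier stands at 35.4 kcal/mol and the cyanomethyl member's at 36.5 kcal/mol in electronic energy: the two lie 1.1 kcal/mol apart, and the 3-cyanophenyl member has the lower barrier. The 3-cyanophenyl member comes to a barrier of 33.8 kcal/mol in free energy, the cyanomethyl member to one of 34.3 kcal/mol; with 0.5 kcal/mol between the two, the barriers are too close to call. The barriers move by -1.6 kcal/mol for the 3-cyanophenyl member and by -2.2 kcal/mol for the cyanomethyl member between electronic energy and free energy; taken as the cyanomethyl member's barrier less the 3-cyanophenyl member's, the gap is +1.1 kcal/mol in electronic energy and +0.5 kcal/mol in free energy, a move of 0.6 kcal/mol. Over 177 counted pairs, made of 120 reactions of this class, 1.7 kcal/mol is the median size of a barrier's move and 0.4 kcal/mol that of a gap's; eight of ten gaps move by 0.7 kcal/mol or less; among the 110 pairs with a called gap in electronic energy the order is the same in free energy for 100, the other way round for none and too close to call for 10; this pair is among those counted. If a further pair of this class is in question, carry the gap over from electronic energy to free energy unchanged and allow 0.7 kcal/mol, which covers eight cases of ten; a single barrier is another matter: its median move, 1.7 kcal/mol, is at least twice the gap's, 0.4 kcal/mol; none of these numbers says how accurate the harmonic treatment is. Worked on this pair: a move of 0.6 kcal/mol, within the allowance of 0.7 kcal/mol; and the order that is called in electronic energy cannot be called in free energy.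

How often such an estimate holds was counted on some computed cases of the class; for further cases it may hold less often.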